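`CS(=O)(=O)[N:8]=[N+:5]=[N-:1].Brc1ccc([C:6]#[CH:9])cc1>>CS(=O)(=O)[n:8]1[n:5][n:1][c:6](-c2ccc(Br)cc2)[cH:9]1`

`C=C[N:8]=[N+:5]=[N-:1].Brc1ccc([C:6]#[CH:9])cc1>>C=C[n:8]1[n:5][n:1][c:6](-c2ccc(Br)cc2)[cH:9]1`

Taken from left to right as drawn, the one reaction is a 1,3-dipolar cycloaddition of an azide to an alkyne and so is the other.

The single change between the two structures is the group on N8: a methylsulfonyl group in the methylsulfonyl member, a vinyl group in the vinyl member. The methylsulfonyl group is bonded to N8 through its sulfur atom, the vinyl group through one of its two carbon atoms. The left-hand side of each reaction holds two separate molecules. One is the azide, a chain of three nitrogen atoms, N8, N5 and N1, with the changed group on the end atom N8, a formal positive charge on the middle atom N5 and a formal negative charge on N1. The other is the same alkyne in both members: C6 carries a bromophenyl ring, C9 a hydrogen atom, and a triple bond joins the two. The right-hand side of each reaction holds one molecule, built around a five-membered ring, a triazole. Two bonds are new there, N8-C9 and N1-C6, and they close the ring through the two end atoms of the azide and the two alkyne carbons. No bond is gone: C9-C6 and N5-N1 remain as bonds of the ring. In the ring, C9 stands between N8 and C6. The changed group sits directly on an atom whose bonds change, on both sides: on the end atom of the azide on the left, on the ring nitrogen N8 on the right.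

Gas phase and electronic energy are common to the four reaction energies; reactants and products keep the structures optimised at B3LYP-D3(BJ)/def2-SVP, at whichever level their energy is computed; one definition serves both members: right-hand side less left-hand side, taken between the separate, relaxed molecules of the two sides; two reaction energies within 1.0 kcal/mol of each other are too close to call; otherwise the more negative one is named as the lower.

At B3LYP/def2-SVP, -62.2 kcal/mol is computed as the reaction energy of the methylsulfonyl member, -67.5 kcal/mol as that of the vinyl member: a difference of 5.3 kcal/mol, and the vinyl member lies lower.

The methylsulfonyl member's reaction energy at B3LYP-D3(BJ)/def2-SVP amounts to -68.5 kcal/mol, the vinyl member's to -73.0 kcal/mol; the vinyl member's reaction energy is the lower of the two, by 4.5 kcal/mol.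

The vinyl member's reaction energy less the methylsulfonyl member's equals the energy of an exchange on paper, in which the vinyl member's reaction runs forwards and the methylsulfonyl member's backwards.

From B3LYP/def2-SVP to B3LYP-D3(BJ)/def2-SVP, -6.3 kcal/mol is the shift of the methylsulfonyl member's reaction energy and -5.5 kcal/mol that of the vinyl member's; that takes the difference from -5.3 kcal/mol to -4.5 kcal/mol: a change of 0.8 kcal/mol.

For 420 pairs from 327 reactions of the class, a pair's difference changes by a median of 0.5 kcal/mol, against 6.4 kcal/mol for a reaction energy alone, both as sizes; in eight pairs out of ten the change is 1.0 kcal/mol or less; for the 267 pairs that can be ranked at B3LYP/def2-SVP, the ranking at B3LYP-D3(BJ)/def2-SVP is the same in 229, reversed in 3 and too close to call in 35; this pair was itself counted.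

If a further pair from the class is to be judged, the difference at B3LYP/def2-SVP serves as the estimate at B3LYP-D3(BJ)/def2-SVP, to within 1.0 kcal/mol eight times out of ten; in 229 of the 267 ranked pairs the lower member stays the same; for a single reaction energy the median shift is 6.4 kcal/mol, two times the difference's 0.5 kcal/mol or more; the accuracy of either level is not what these counts test.

The rule, applied to this pair, misses by 0.8 kcal/mol, within the 1.0 kcal/mol allowed; the vinyl member stays the lower member, at B3LYP/def2-SVP and at B3LYP-D3(BJ)/def2-SVP.

How often such an estimate holds was counted on some computed cases of the class; for further cases it may hold less often.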